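`[N-:9]=[N+:2]=[O:1].CC(C)(C)[CH:5]=[C:4](C)C`

Five atoms make up the ring in which the bonds change: O1, N2 and N9 of the chain `[N-:9]=[N+:2]=[O:1]`, and C4 and C5 of the alkene `CC(C)(C)[CH:5]=[C:4](C)C`. Read the alkene closely. C5 carries the tert-butyl group and one hydrogen, C4 carries two methyl groups, and a double bond joins the two carbons. The chain runs from the oxygen O1 through N2 to the nitrogen N9. O1 and N9 each have to find a carbon. Two pairings exist, and the starting structures stand at a fork.

In the pairing drawn as `[N-:9]=[N+:2]=[O:1].CC(C)(C)[CH:5]=[C:4](C)C>>CC(C)(C)[C@H:5]1[O:1][N:2]=[N:9][C:4]1(C)C`, O1-C5 forms and N9-C4 forms, and the ring closes to `CC(C)(C)[C@H:5]1[O:1][N:2]=[N:9][C:4]1(C)C`. This path goes by the name methyl-bearing carbon at nitrogen: C4, with its two methyl groups, ends up on N9. In the pairing drawn as `[N-:9]=[N+:2]=[O:1].CC(C)(C)[CH:5]=[C:4](C)C>>CC(C)(C)[C@H:5]1[N:9]=[N:2][O:1][C:4]1(C)C`, O1-C4 forms and N9-C5 forms, and the ring closes to `CC(C)(C)[C@H:5]1[N:9]=[N:2][O:1][C:4]1(C)C`. Its name is methyl-bearing carbon at oxygen: C4 ends up on O1. On both sides of the fork, C5-C4 drops to a single bond and O1-N2 drops to a single bond.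

The drawings leave the rest open. How long are the new bonds at the transition state? How much of its change in bond order has each made there? How high does each path reach? And does the gap between the two paths allow a choice between them?

Bond order needs a definition if any percentage is to mean anything. By bond order is meant the Wiberg bond order in the IAO basis, at B3LYP-D3(BJ)/def2-SVP.

Begin on the side where C4 meets N9. The optimised structure there has lengths of 2.13 Å for O1-C5 and 2.03 Å for N9-C4 at the transition state of the methyl-bearing carbon at nitrogen path. A distance alone leaves the question open: how much of the change in order does each contact carry? O1-C5 stands at 34% of its change in bond order. Beside it, N9-C4 stands at 44% of its change in bond order.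

Is the other side built the same way, or do its distances differ? Cross over to where C4 meets O1. Here the calculation finds lengths of 2.14 Å for O1-C4 and 2.04 Å for N9-C5 at the transition state of the methyl-bearing carbon at oxygen path. The same test of order applies. O1-C4 stands at 32% of its change in bond order. Beside it, N9-C5 stands at 44% of its change in bond order.

Where do these structures stand along their paths, nearer the start or nearer the rings? The transition state is early in both paths.

Lengths and percentages still leave the heights open. Every height needs a stated convention. Read every energy as electronic energy at ωB97M-V/def2-TZVP on geometries from B3LYP-D3(BJ)/def2-SVP in the gas phase unless the sentence names something else, and every barrier as measured from the separated molecules. With that fixed, what does each path come to? The barrier in electronic energy above the separated molecules at ωB97M-V/def2-TZVP//B3LYP-D3(BJ)/def2-SVP in the gas phase on the methyl-bearing carbon at nitrogen path, 28.4 kcal/mol, and that on the methyl-bearing carbon at oxygen path, 27.8 kcal/mol, are about the same.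

A bare pair of figures invites a ranking, so the gap must be looked at by itself. The barrier in electronic energy above the separated molecules at ωB97M-V/def2-TZVP//B3LYP-D3(BJ)/def2-SVP in the gas phase of the methyl-bearing carbon at oxygen path and that of the methyl-bearing carbon at nitrogen path lie 0.6 kcal/mol apart, which counts as about the same. Is that enough to pick one path? The methyl-bearing carbon at oxygen path and the methyl-bearing carbon at nitrogen path lie too close to name a winner.

Two further checks remain. The barriers speak of the transition states; what do the two closed rings show? The reaction energy in electronic energy between the separate, relaxed molecules of the two sides at ωB97M-V/def2-TZVP//B3LYP-D3(BJ)/def2-SVP in the gas phase on the methyl-bearing carbon at nitrogen path, -15.2 kcal/mol, and that on the methyl-bearing carbon at oxygen path, -16.0 kcal/mol, are about the same. Last, does the comparison of barriers rest on one method alone? The method behind the geometries has barriers of its own. The barrier in electronic energy above the separated molecules at B3LYP-D3(BJ)/def2-SVP in the gas phase on the methyl-bearing carbon at nitrogen path, 22.5 kcal/mol, and that on the methyl-bearing carbon at oxygen path, 21.9 kcal/mol, are about the same.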